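A: Take the bonds in `C[C:8]#[N+:3][N-:4]/[CH:2]=[N:5]/c1ccco1>>C[c:8]1[n:3][n:4][cH:2][n:5]1-c1ccco1`. C8-N5 has to be made, and the drawing breaks no bond outright.

B: Is that new bond all that changes?

A: No. C2-N5 drops to a single bond and N4-C2 rises to a double bond. C8-N3 is triple on the left and part of the ring on the right.

B: Where are the charges as drawn?

A: On the left, N3 bears a formal plus and N4 a formal minus. On the right, both are neutral.

B: And the substituents?

A: C8 carries the methyl group and N5 carries the furan ring. The chain runs C8, N3, N4, C2, N5, so its two ends meet.

B: The product then holds a five-membered ring with three nitrogens?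

A: Yes. As drawn, from left to right, this step is a ring closure of an N-imidoyl nitrile imine to a 4H-1,2,4-triazole.

B: Two things are open. How high is the saddle point on the way to that ring, and how much does the figure depend on the way it is calculated?

A: We need a convention for that. Here, barriers are counted from the minimum at the reactant end of the path; unless something else is named they are given in electronic energy, in the gas phase, at ωB97M-V/def2-TZVP//B3LYP-D3(BJ)/def2-SVP.

B: And the figure for this ring closure?

A: The calculation arrives at a 4.9 kcal/mol barrier in electronic energy above the minimum at the reactant end of the path at ωB97M-V/def2-TZVP//B3LYP-D3(BJ)/def2-SVP in the gas phase.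

B: What happens on the same geometries with other methods?

A: With the saddle point and the minima on both sides kept as optimised at B3LYP-D3(BJ)/def2-SVP, the barrier in electronic energy above the minimum at the reactant end of the path in the gas phase comes to 6.9 kcal/mol at B3LYP-D3(BJ)/def2-SVP, 6.4 kcal/mol at B3LYP-D3(BJ)/def2-TZVP, 6.6 kcal/mol at ωB97X-D/def2-SVP and 4.9 kcal/mol at ωB97M-V/def2-TZVP.

B: Set them against the method that produced the geometries.

A: Going from B3LYP-D3(BJ)/def2-SVP to B3LYP-D3(BJ)/def2-TZVP//B3LYP-D3(BJ)/def2-SVP, in electronic energy in the gas phase, moves the barrier, counted from the minimum at the reactant end of the path, by 0.5 kcal/mol, which counts as about the same.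

B: And the second comparison?

A: Going from B3LYP-D3(BJ)/def2-SVP to ωB97X-D/def2-SVP//B3LYP-D3(BJ)/def2-SVP, in electronic energy in the gas phase, moves the barrier, counted from the minimum at the reactant end of the path, by 0.3 kcal/mol, which counts as about the same.

B: Where does the step lead?

A: This step shows a reaction energy in electronic energy between the minima at the two ends of the path at ωB97M-V/def2-TZVP//B3LYP-D3(BJ)/def2-SVP in the gas phase that comes to -52.8 kcal/mol.

B: The calculation also finds a reaction energy in electronic energy between the minima at the two ends of the path at B3LYP-D3(BJ)/def2-SVP in the gas phase that comes to -43.9 kcal/mol.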